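On seeing the two structures, the forecaster thought of a shift of the allyl unit from oxygen to nitrogen. Let us put the reactant on the board, `Clc1cccc([C@H:7]([CH:9]=[CH2:6])[O:2][C:4]#[N:1])c1`, and next to it the product, `Clc1cccc(/[CH:7]=[CH:9]\[CH2:6][N:1]=[C:4]=[O:2])c1`. C7 carries the chlorophenyl ring, the vinyl group and the cyanate oxygen O2. O2 is bonded to C4, and C4 is bonded to N1. At the other end of the vinyl group sits C6, a methylene carbon. In the product the nitrogen is attached to C6, and the oxygen has no carbon partner apart from C4. So O2-C7 breaks and N1-C6 forms. The reacting atoms N1, C4, O2, C7, C9 and C6 close a ring of six atoms at the transition state.

Now the reasoning from the structures alone. The forecaster judged the isocyanate to be much more stable than the cyanate. It reasoned that a step releasing so much energy should have its transition state close to the reactant side. The forecaster argued that the chlorophenyl ring on C7 could stabilise positive charge there as the bond to oxygen stretches. The breaking bond was therefore expected to lengthen considerably, while the forming bond should stay rather long. For the height of the climb, the forecaster reasoned that the new bond to nitrogen and the stable product would both help. It also thought that the orientation leading to the cis alkene would cost something.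

We turn to the optimised saddle point and start with geometry. On the breaking side we have O2-C7 at 1.48 Å at the reactant end of the path, and the calculation stretches it to O2-C7 at 2.04 Å at the transition state. For this distance, the forecast of 2.05 Å for O2-C7 came out 0.01 Å too long, which counts as a hit. On the forming side the saddle point has N1-C6 at 2.56 Å, to be set against N1-C6 at 1.45 Å at the product end of the path. The blind forecast of 2.30 Å for N1-C6 at the transition state came out 0.26 Å too short.

Next we ask how far each bond has come, and for that we need a convention: the charges are IAO charges and the bond orders are of Wiberg's kind, in the IAO basis, at B3LYP-D3(BJ)/def2-SVP. The breaking bond shows an O2-C7 bond order of 0.33 at the transition state, and the forming one an N1-C6 bond order of 0.14. Expressed as progress, O2-C7 has made 60% of its change in bond order, whereas N1-C6 has made 14% of its change in bond order. Over the pair, the two forming and breaking bonds have made 37% of their change in bond order on average. Where does that leave the saddle point along the path? On that question, the blind forecast that the transition state would be early holds: the transition state is early.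

What remains on the board is the energy. A word on bookkeeping before we write anything down: what follows is electronic energy at ωB97M-V/def2-TZVP on geometries from B3LYP-D3(BJ)/def2-SVP in the gas phase wherever nothing else is named, with each barrier counted from the reactant at its lowest located minimum. The whole step comes with a -27.1 kcal/mol reaction energy in electronic energy between the separate, relaxed molecules of the two sides at ωB97M-V/def2-TZVP//B3LYP-D3(BJ)/def2-SVP in the gas phase. For the climb to the six-membered saddle point the computation arrives at a barrier in electronic energy above the reactant at its lowest located minimum at ωB97M-V/def2-TZVP//B3LYP-D3(BJ)/def2-SVP in the gas phase that comes to 18.4 kcal/mol. Concerning that height, the blind forecast of 22.0 kcal/mol for the barrier in electronic energy above the reactant at its lowest located minimum at ωB97M-V/def2-TZVP//B3LYP-D3(BJ)/def2-SVP in the gas phase came out 3.6 kcal/mol too high.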